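The forecaster thought first of the formal charges in the structures. The step under discussion is `COC(=O)[N-:1][N+:3](C)=[CH2:2].CN(C)C(=O)[C:9]#[CH:5]>>COC(=O)[N:1]1[N:3](C)[CH2:2][C:9](C(=O)N(C)C)=[CH:5]1`. As drawn, from left to right, this step is a 1,3-dipolar cycloaddition of an azomethine imine to an alkyne. Partner A is `[CH2:2]=[N+:3](C)[N-:1]C(=O)OC`, which bears N1, C2 and N3, and partner B is `[CH:5]#[C:9]C(=O)N(C)C`, which bears C5 and C9.

The drawing fixes the atoms. In partner A, N1 carries the ester group and a formal negative charge, N3 carries a methyl group and a formal positive charge, and C2 is a methylene end joined to N3 by a double bond. In partner B, C9 carries the dimethylamide group, and C5 is the terminal carbon of the triple bond, with one hydrogen on it. C2-C9 and N1-C5 form, C2-N3 drops to a single bond, and C9-C5 drops to a double bond. The product is drawn with a five-membered ring.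

The forecaster judged N1 to be the nucleophilic end of the three-atom unit, with the ester group tempering its negative charge. It judged C2 to be the electrophilic end. The forecaster reasoned that the amide carbonyl on C9 would polarise the triple bond and make C5 the electrophilic position. The best matched pair should therefore be N1 with C5. The forecaster expected N1-C5 to be clearly the shorter forming bond at the transition state, with C2-C9 trailing it. The forecaster reasoned that the ester group would raise the cost of reaching the transition state by stabilising partner A. It reasoned that the amide group would offset this by activating the triple bond. The forecaster thought that the reacting carbons would add little cost, on the mistaken premise that they would carry only hydrogen or a methylene, when in fact C9 carries the dimethylamide group. The forecaster inferred a figure for the barrier from this balance. Because two pi bonds would be traded for two sigma bonds, the forecaster expected a strongly exothermic step. It concluded that the transition state would be early, with both forming bonds still long against their final values.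

The calculation locates a saddle point with a single imaginary frequency of 381i cm-1. How long are the two forming bonds at this point? The carbon-carbon contact in the optimised structure is a C2-C9 distance of 2.24 Å at the transition state. The forecast of 2.42 Å for C2-C9 was 0.18 Å too long. The nitrogen-carbon contact is an N1-C5 distance of 2.22 Å. The forecast of 2.10 Å for N1-C5 was 0.12 Å too short, which counts as a hit. The two bonds finish at a C2-C9 distance of 1.52 Å at the product end of the path and an N1-C5 distance of 1.39 Å. The motion along the imaginary mode divides between them: C2-C9 makes up 64% of the stretching of the two forming bonds in the imaginary mode, and N1-C5 makes up 36% of the stretching of the two forming bonds in the imaginary mode.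

How far has the bonding moved at the saddle point? For this question, bond orders are Wiberg bond orders in the IAO basis and charges are IAO charges, at B3LYP-D3(BJ)/def2-SVP. The two new bonds have a C2-C9 bond order of 0.30 at the transition state and an N1-C5 bond order of 0.28. Alongside them stand a C2-N3 bond order of 1.42 and a C9-C5 bond order of 2.48. C2-C9 stands at 30% of its change in bond order, and N1-C5 stands at 25% of its change in bond order. On average the two forming bonds stand at 28% of their change in bond order. The calculation assigns a synchronicity of 0.91 at the transition state. On the position of the saddle point along the path, the blind forecast that the transition state would be early holds: the transition state is early.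

Charge passes between the partners on the way up: partner A has given up 0.09 e of charge at the transition state, and partner B has taken up 0.09 e of charge at the transition state. The frontier orbitals of the separate partners offer two pairings, and the gap from the HOMO of partner A to the LUMO of partner B at B3LYP-D3(BJ)/def2-SVP, 5.3 eV, and the gap from the HOMO of partner B to the LUMO of partner A at B3LYP-D3(BJ)/def2-SVP, 5.4 eV, are about the same.

Energies enter here. Unless something else is named, barriers are counted from the separated molecules and given in electronic energy, in the gas phase, at ωB97M-V/def2-TZVP//B3LYP-D3(BJ)/def2-SVP. Bending each partner into its saddle-point shape has a price, and the electronic distortion energy of partner B at B3LYP-D3(BJ)/def2-SVP in the gas phase, 7.7 kcal/mol, is smaller than that of partner A, 13.4 kcal/mol. Against that price stands an electronic interaction energy of -20.6 kcal/mol between the two distorted partners at the transition state at B3LYP-D3(BJ)/def2-SVP in the gas phase. Over the whole step, the computed result is a -66.0 kcal/mol reaction energy between the separate, relaxed molecules of the two sides, in electronic energy at ωB97M-V/def2-TZVP//B3LYP-D3(BJ)/def2-SVP in the gas phase. The remaining question is the height of the saddle point. Level after level on the same structures (the saddle point and the minima on both sides, from B3LYP-D3(BJ)/def2-SVP), the barrier in electronic energy above the separated molecules in the gas phase reads 4.2 kcal/mol at B3LYP-D3(BJ)/def2-TZVP, 4.8 kcal/mol at ωB97X-D/6-311+G(d,p), 6.2 kcal/mol at ωB97X-D/def2-TZVP and 3.9 kcal/mol at ωB97M-V/def2-TZVP. The blind forecast of 12.0 kcal/mol for the barrier in electronic energy above the separated molecules at ωB97M-V/def2-TZVP//B3LYP-D3(BJ)/def2-SVP in the gas phase was 8.1 kcal/mol too high.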